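Here is the reaction as drawn, and your task is to read which groups sit on the reacting atoms: `CC(=O)[N-:1]/[N+:7](C)=[N:6]/C.CO[C:4](C)=[CH2:2]>>CO[C@@:4]1(C)[N:1](C(C)=O)[N:7](C)[N:6](C)[CH2:2]1`. As drawn, from left to right, this step is a 1,3-dipolar cycloaddition of an azimine to an alkene. What is the azimine `C/[N:6]=[N+:7](\C)[N-:1]C(C)=O`? It is a chain of three nitrogens: N1, N7 and N6. The end atom N1 carries an acetyl group and the formal negative charge. The central atom N7 carries a methyl group and the formal positive charge, and a double bond joins it to N6. The other end atom, N6, carries a methyl group of its own. And the alkene `[CH2:2]=[C:4](C)OC`? Its double bond joins two different carbons. C4 carries a methoxy group and a methyl group, while C2 is a methylene end with two hydrogens.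

Which atoms meet? Read the labels across the arrow. N6 bonds to the methylene end: N6-C2 forms. N1 bonds to the substituted carbon: N1-C4 forms. Two new bonds therefore join the ends of the nitrogen chain to the two alkene carbons. In the same step, N6-N7 drops to a single bond, and C2-C4 drops to a single bond. No bond breaks as drawn.

What do you get? The product `CO[C@:4]1(C)[CH2:2][N:6](C)[N:7](C)[N:1]1C(C)=O` holds a new saturated five-membered ring, running N1, N7, N6, C2, C4, with no formal charge on N1 or N7. N1 now bears the acetyl group, N7 and C4. N6 bears its methyl group, N7 and C2. C4 bears the methoxy group, the methyl group, N1 and C2, and it is a stereocentre, drawn in one configuration.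

The geometries come from B3LYP-D3(BJ)/def2-SVP; the barriers, electronic energies in the gas phase, count from the separated molecules. The barrier of this step: 5.9 kcal/mol at B3LYP-D3(BJ)/def2-SVP; 12.8 kcal/mol at B3LYP-D3(BJ)/def2-TZVP; the move, +6.9 kcal/mol. Of its class 154 steps are computed alike: for them that move has a median of +6.4 kcal/mol, and eight of ten lie between +4.5 kcal/mol and +7.8 kcal/mol: this step lies inside that span. For a next step of this class computed alike: add the class's median to the barrier at B3LYP-D3(BJ)/def2-SVP and allow for 1.9 kcal/mol: so near the sum came to the barrier at B3LYP-D3(BJ)/def2-TZVP in eight of ten or more of these steps. Tried on this step: 12.3 kcal/mol expected, 12.8 kcal/mol found at B3LYP-D3(BJ)/def2-TZVP: off by 0.5 kcal/mol, inside the allowance.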